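How far is the barrier of this step corrected, and what margin do I keep on a further step of its class?

Let us begin with the groups at the reacting atoms, as drawn in `C#C/C=[N:9]\C=[CH2:7]>>[H]/[C-:7]=C/[NH+:9]=C\C#C`. The class of this step gathers steps that start from one molecule, drawn from two public data sets and recomputed at one level, in each of which, as here, a hydrogen-nitrogen bond forms and a carbon-hydrogen bond breaks. The class takes in which changing bonds share an atom and leaves out all else in a structure; in size the members go up to 9 non-hydrogen atoms.

The reactant is a neutral open chain of six non-hydrogen atoms. N9 sits inside that chain and has two carbon neighbours. Its double bond joins it to a carbon bearing one hydrogen and an ethynyl group, and its single bond joins it to a vinyl group. The terminal carbon of that vinyl group is C7, a methylene end bearing H7 and one further hydrogen. One carbon, itself bearing one hydrogen, stands between C7 and N9, so the two reacting atoms are not bonded to each other. In this step N9-H7 forms and C7-H7 breaks. N9 in the product bears the former H7 and a formal positive charge, and C7 bears one hydrogen and a formal negative charge.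

In this class one molecule passes through the saddle point; its barriers here are measured from the minimum at the reactant end of the path, at B3LYP-D3(BJ)/def2-SVP, gas phase, on that level's own geometries and harmonic frequencies. At absolute zero the vibrations still hold energy, the zero-point energy; its change up to the saddle point corrects the electronic barrier. -3.4 kcal/mol: that is the correction of this step, whose barrier is 67.1 kcal/mol in electronic energy and 63.7 kcal/mol with zero-point energy. 197 steps of the class are counted: their median correction is -3.7 kcal/mol, and four of five run from -4.3 kcal/mol to -3.2 kcal/mol; this step's correction lies inside that range. On a further step of the class take 3.7 kcal/mol off the electronic barrier and keep a margin of 0.6 kcal/mol: that held in at least four of five counted steps. For this step the median correction gives 63.4 kcal/mol, the computed barrier 63.7 kcal/mol: a gap of 0.3 kcal/mol, inside the margin.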